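`C[C:9](C)=[S+:2][O-:3].C[C:6]#[C:7]c1ccc(C#N)cc1`

Sulfine plus alkyne, notes for later. Start with what sits where. C9 carries two methyl groups and is double-bonded to S2. S2 bears the formal positive charge and is bonded to O3, which bears the formal negative charge. In the alkyne, C6 carries a methyl group and C7 carries a phenyl ring with a cyano group opposite the point of attachment. The reaction as drawn: `C[C:9](C)=[S+:2][O-:3].C[C:6]#[C:7]c1ccc(C#N)cc1>>C[C:9]1(C)[S:2][O:3][C:7](c2ccc(C#N)cc2)=[C:6]1C`.

Reading across the arrow, C9-C6 forms and O3-C7 forms, so two new bonds appear between the partners. The drawn product holds a ring of five atoms, running C9, S2, O3, C7, C6. C9-S2 drops to a single bond. C6-C7 is a triple bond on the left and a double bond on the right. The formal charges are gone on the right. C9 keeps its two methyl groups, C6 keeps its methyl group and C7 keeps its ring.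

As drawn, from left to right, this step is a 1,3-dipolar cycloaddition of a sulfine (a thiocarbonyl oxide) to an alkyne.

Three things stay open. How high is the barrier? Where on the path does the transition state lie? And do C9-C6 and O3-C7 change together, or one after the other?

Conventions for these notes: the level is B3LYP-D3(BJ)/def2-SVP in the gas phase and the energies are given in electronic energy, unless something else is named; a barrier is counted from the complex of the two partners. Also, by bond order is meant the Wiberg bond order in the IAO basis.

On to the saddle point, and the two gaps to inspect there: C9-C6 and O3-C7, each with its length and bond order. The transition state comes at 35% of the stretch of the path in which the bonds change. At 35% of the stretch of the path in which the bonds change the electronic energy at B3LYP-D3(BJ)/def2-SVP in the gas phase is 24.0 kcal/mol above the complex of the two partners, with C9-C6 at 2.16 Å (bond order 0.38), O3-C7 at 2.28 Å (0.23). How far have the bond changes come by there? Judged by how far the bond changes have come, the transition state is early. And which of the two new bonds is further on at that point? C9-C6 is further along than O3-C7 at the transition state.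

As for the height of the climb, the calculation has a 24.0 kcal/mol barrier in electronic energy above the complex of the two partners at B3LYP-D3(BJ)/def2-SVP in the gas phase. Right beside it sits a 30.6 kcal/mol barrier in electronic energy above the complex of the two partners at ωB97M-V/def2-TZVP//B3LYP-D3(BJ)/def2-SVP in the gas phase.

Now the sequence of the bond changes, the remaining question. Along the path the bonds change in one stage, and along the path C9-C6 changes before O3-C7. Each of the two new bonds has its own midpoint on the path. C9-C6 is half changed at 42% of the stretch of the path in which the bonds change, and O3-C7 is half changed at 62% of that stretch.

Then the same two distances and bond orders again, at the other side of the stretch.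

At 98% of the stretch of the path in which the bonds change the electronic energy at B3LYP-D3(BJ)/def2-SVP in the gas phase is 25.3 kcal/mol below the complex of the two partners, with C9-C6 at 1.57 Å (bond order 0.95), O3-C7 at 1.46 Å (0.96). At 98% of that stretch the path is not yet at its end: the energy there lies 20.7 kcal/mol above the minimum at the product end of the path. The calculation gives a reaction energy in electronic energy between the minima at the two ends of the path at B3LYP-D3(BJ)/def2-SVP in the gas phase that comes to -46.0 kcal/mol. Oxidised sulfur needs a larger basis than def2-SVP. This step's reaction energy is better taken from ωB97M-V/def2-TZVP, which on the same geometries gives -39.9 kcal/mol.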